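In `c1ccc([C:2]#[N+:4][S-:5])cc1` a phenyl ring sits on C2, N4 carries the formal positive charge, and the end atom S5 carries the formal negative charge. In `CS/[CH:8]=[CH:3]/C` a methylthio group sits on C8 and a methyl group sits on C3, the two ends of the carbon-carbon double bond. The drawn product is `CS[C@@H:8]1[S:5][N:4]=[C:2](c2ccccc2)[C@H:3]1C`. This product holds a five-membered ring. Two new bonds appear in the drawing, C2-C3 and S5-C8. C3-C8 drops to a single bond. C2-N4 is drawn triple on the left and double on the right. As drawn, from left to right, this step is a 1,3-dipolar cycloaddition of a nitrile sulfide to an alkene.

How high is the barrier to this ring closure? Which kind of energy stands behind that figure, and where does the count begin? Energies are given in electronic energy at ωB97M-V/def2-TZVP//B3LYP-D3(BJ)/def2-SVP in the gas phase and a barrier is counted from the separated molecules, unless something else is named. On that footing, the step has a barrier of 9.2 kcal/mol at ωB97M-V/def2-TZVP//B3LYP-D3(BJ)/def2-SVP in the gas phase, in electronic energy, above the separated molecules.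

Now take the kinds of energy one at a time, starting from that bare electronic figure. With zero-point energy, the step has a barrier of 10.2 kcal/mol at ωB97M-V/def2-TZVP//B3LYP-D3(BJ)/def2-SVP in the gas phase, in electronic energy with zero-point energy, above the separated molecules. The enthalpy count gives a barrier of 9.7 kcal/mol at ωB97M-V/def2-TZVP//B3LYP-D3(BJ)/def2-SVP in the gas phase, in enthalpy, above the separated molecules. For the free energy with harmonic modes, the calculation puts the step at a barrier of 22.8 kcal/mol at ωB97M-V/def2-TZVP//B3LYP-D3(BJ)/def2-SVP in the gas phase, in free energy (harmonic, 1 atm), above the separated molecules. With the low modes treated after Grimme, the step has a barrier of 23.6 kcal/mol at ωB97M-V/def2-TZVP//B3LYP-D3(BJ)/def2-SVP in the gas phase, in free energy (low modes after Grimme, 1 atm), above the separated molecules.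

A free energy also depends on its reference: for a dissolved species, the standard state is the agreed concentration at which that species is counted. On the molar footing with harmonic modes, the step has a barrier of 20.9 kcal/mol at ωB97M-V/def2-TZVP//B3LYP-D3(BJ)/def2-SVP in the gas phase, in free energy (harmonic, 1 M), above the separated molecules. The same footing with low modes after Grimme brings a barrier of 21.7 kcal/mol at ωB97M-V/def2-TZVP//B3LYP-D3(BJ)/def2-SVP in the gas phase, in free energy (low modes after Grimme, 1 M), above the separated molecules.

Every figure so far starts from the separated molecules. The two partners also form a complex, and the count can begin there instead. From that complex, the step has a barrier of 17.7 kcal/mol at ωB97M-V/def2-TZVP//B3LYP-D3(BJ)/def2-SVP in the gas phase, in electronic energy, above the complex of the two partners. How far apart do these two zeros lie? Counted from the complex of the two partners the barrier in electronic energy at B3LYP-D3(BJ)/def2-SVP in the gas phase is 11.3 kcal/mol higher than counted from the separated molecules. The depth of the complex is no sharp number here: in a double-zeta basis close partners borrow each other's basis functions, and that lowers both the complex and the transition state by a few kcal/mol against the separated molecules.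

That leaves the far end of the path, where the ring is closed. The step has a -42.8 kcal/mol reaction energy at ωB97M-V/def2-TZVP//B3LYP-D3(BJ)/def2-SVP in the gas phase, in electronic energy, between the minima at the two ends of the path. The path also shows a -32.3 kcal/mol reaction energy at B3LYP-D3(BJ)/def2-SVP in the gas phase, in electronic energy, between the minima at the two ends of the path.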